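Let's read off this drawing which groups sit at the reacting atoms: `[CH3:3][OH:7].CC(C)(c1ccco1)[CH:8]=[O:9]>>[CH2:3]=[O:7].CC(C)(c1ccco1)[CH2:8][OH:9]`. As drawn, from left to right, this step is an uncatalysed transfer of two hydrogens from an alcohol to a carbonyl group. What is the alcohol? It is methanol, `[CH3:3][OH:7]`: C3 bears three hydrogens, one of them named H3, and O7 bears H7. And the carbonyl partner? It is the aldehyde `CC(C)([CH:8]=[O:9])c1ccco1`, in which C8 carries one hydrogen, the double bond to O9 and a quaternary carbon. That neighbouring carbon bears two methyl groups and a furan ring, joined at the ring carbon next to the ring oxygen. Which bonds must change? Two bonds break, C3-H3 and O7-H7, and two form, H3-C8 and H7-O9. H3 is bonded to carbon on both sides of the arrow, and H7 to oxygen on both sides. What is new on the right? C3-O7 rises to a double bond, and C3 bears two hydrogens: that is formaldehyde, `[CH2:3]=[O:7]`. C8-O9 drops to a single bond: in `CC(C)([CH2:8][OH:9])c1ccco1`, C8 now bears two hydrogens and O9 bears the former H7. One level throughout, B3LYP-D3(BJ)/def2-SVP, gas phase, geometries and harmonic frequencies included; in this class two molecules meet at the saddle point; each barrier is taken from the separated molecules. The energy that vibrations keep at absolute zero, the zero-point energy, differs between starting point and saddle point: that difference is added to the electronic barrier. -2.2 kcal/mol: that is the correction of this step, whose barrier is 20.3 kcal/mol in electronic energy and 18.1 kcal/mol with zero-point energy. The class is counted over 131 steps: their median correction is -2.4 kcal/mol, and four in five of them fall between -2.9 kcal/mol and -2.0 kcal/mol; the step told here lies inside that range. The rule to carry over: electronic barrier less 2.4 kcal/mol gives the barrier with zero-point energy, within 0.5 kcal/mol for at least four in five counted steps. Applied here the rule yields 17.9 kcal/mol, the calculation 18.1 kcal/mol; that leaves 0.2 kcal/mol, which is inside the margin. With the geometries unchanged, a better level, ωB97M-V/def2-TZVP, gives this step an electronic barrier of 29.0 kcal/mol.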